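`Cl[c:9]1o[cH:6][cH:8][cH:2]1.NC(=O)[CH:1]=[CH2:3]`

Let us draw the ring in which the bonds change: C9, C2, C8 and C6 from the furan `Clc1ccco1`, C1 and C3 from the acrylamide `C=CC(N)=O`, six reacting atoms in all, in an endo arrangement. With labels the step is `Cl[c:9]1o[cH:6][cH:8][cH:2]1.NC(=O)[CH:1]=[CH2:3]>>NC(=O)[C@@H:1]1[C@H:6]2O[C@:9](Cl)([CH:2]=[CH:8]2)[CH2:3]1`. C9 carries the chlorine and C1 carries the amide group. Two bonds form: C9-C3 forms and C6-C1 forms. Inside the furan, C2-C8 rises to a double bond, while C9-C2 drops to a single bond and C8-C6 drops to a single bond. On the alkene side, C3-C1 drops to a single bond. The product `NC(=O)[C@H:1]1[CH2:3][C@@:9]2(Cl)[CH:2]=[CH:8][C@@H:6]1O2` holds the ring oxygen as a bridge between C6 and C9.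

Now we ask how high the saddle point lies, and at once a second question comes up: high in which kind of energy, and counted from where? We need a convention on the board: what follows is electronic energy at ωB97M-V/def2-TZVP on geometries from B3LYP-D3(BJ)/def2-SVP in the gas phase wherever nothing else is named, with each barrier counted from the separated molecules.

On that footing the calculation finds a barrier in electronic energy above the separated molecules at ωB97M-V/def2-TZVP//B3LYP-D3(BJ)/def2-SVP in the gas phase that comes to 17.2 kcal/mol. This is the bare number, and we walk on from it one kind of energy at a time.

Zero-point energy is the vibrational energy that a molecule keeps even in its lowest vibrational state. With it included we have a barrier in electronic energy with zero-point energy above the separated molecules at ωB97M-V/def2-TZVP//B3LYP-D3(BJ)/def2-SVP in the gas phase that comes to 18.6 kcal/mol. Next comes the enthalpy, where we write a barrier in enthalpy above the separated molecules at ωB97M-V/def2-TZVP//B3LYP-D3(BJ)/def2-SVP in the gas phase that comes to 17.8 kcal/mol. What does the free energy do to the count? The computed answer is a barrier in free energy (harmonic, 1 atm) above the separated molecules at ωB97M-V/def2-TZVP//B3LYP-D3(BJ)/def2-SVP in the gas phase that comes to 31.9 kcal/mol. Treating the low modes differently, we get a barrier in free energy (low modes after Grimme, 1 atm) above the separated molecules at ωB97M-V/def2-TZVP//B3LYP-D3(BJ)/def2-SVP in the gas phase that comes to 32.4 kcal/mol. Then the standard state: back with harmonic modes, the board shows a barrier in free energy (harmonic, 1 M) above the separated molecules at ωB97M-V/def2-TZVP//B3LYP-D3(BJ)/def2-SVP in the gas phase that comes to 30.0 kcal/mol. For the step between the two ends of this walk, going from electronic energy to free energy (harmonic, 1 M) at B3LYP-D3(BJ)/def2-SVP in the gas phase raises the barrier, counted from the separated molecules, by 12.8 kcal/mol.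

So much for the kind of energy. The other question is the starting point. The two partners can meet in a complex ahead of the saddle point, and this complex is a zero of its own. Counted from there, the same saddle point has a barrier in electronic energy above the complex of the two partners at ωB97M-V/def2-TZVP//B3LYP-D3(BJ)/def2-SVP in the gas phase that comes to 21.7 kcal/mol. In free energy, that zero gives a barrier in free energy (harmonic, 1 M) above the complex of the two partners at ωB97M-V/def2-TZVP//B3LYP-D3(BJ)/def2-SVP in the gas phase that comes to 25.2 kcal/mol. How far apart do the two zeros lie on the surface where the geometries were optimised? There, counted from the complex of the two partners the barrier in electronic energy at B3LYP-D3(BJ)/def2-SVP in the gas phase is 6.4 kcal/mol higher than counted from the separated molecules. The depth of the complex is no sharp number here: in a double-zeta basis close partners borrow each other's basis functions, and that lowers both the complex and the transition state by a few kcal/mol against the separated molecules.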